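`C(OC[CH:2]=[CH2:8])/[CH:5]=[CH:4]/[CH:7]=[CH2:1]`

Two carbon-carbon bonds have to be made: C1-C8 forms and C5-C2 forms. Nothing is broken outright. In the reactant `C(OC[CH:2]=[CH2:8])/[CH:5]=[CH:4]/[CH:7]=[CH2:1]` the atoms C1, C7, C4 and C5 make up a chain of two double bonds joined by one single bond, and C2 and C8 are the two ends of a separate double bond. A chain of a methylene group, an oxygen atom and another methylene group links C5 to C2, so both reacting parts belong to one molecule. As the structures are drawn, C1-C7 drops to a single bond, C4-C5 drops to a single bond and C8-C2 drops to a single bond, while C7-C4 rises to a double bond. The product `C1OC[C@H:2]2[C@H:5]1[CH:4]=[CH:7][CH2:1][CH2:8]2` therefore holds a new six-membered carbon ring that shares the bond between C2 and C5 with a five-membered ring containing the oxygen atom. The saddle point has the trans shape. Its geometry, and those of the minima on both sides, were optimised at B3LYP-D3(BJ)/def2-SVP in the gas phase; every other level enters as a single point on those structures. How high is the barrier at the geometry's own level, and what do the other levels make of it? A convention comes before any energy: unless something else is named, an energy here is an electronic energy at B3LYP-D3(BJ)/def2-SVP in the gas phase, and a barrier is counted from the reactant at its lowest located minimum. For the ring closure the optimisation level yields a barrier of 22.9 kcal/mol in electronic energy above the reactant at its lowest located minimum at B3LYP-D3(BJ)/def2-SVP in the gas phase, and the step as a whole has a -33.2 kcal/mol reaction energy in electronic energy between the separate, relaxed molecules of the two sides at B3LYP-D3(BJ)/def2-SVP in the gas phase. The next level to ask about keeps the name of the same functional. It returns a barrier of 27.2 kcal/mol in electronic energy above the reactant at its lowest located minimum at B3LYP/6-31G(d)//B3LYP-D3(BJ)/def2-SVP in the gas phase. Against the starting value, in electronic energy in the gas phase, the change from B3LYP-D3(BJ)/def2-SVP to B3LYP/6-31G(d)//B3LYP-D3(BJ)/def2-SVP raises the barrier, counted from the reactant at its lowest located minimum, by 4.2 kcal/mol. For the whole step this level has a -30.3 kcal/mol reaction energy in electronic energy between the separate, relaxed molecules of the two sides at B3LYP/6-31G(d)//B3LYP-D3(BJ)/def2-SVP in the gas phase. Next come the two levels built on the other functional, one basis set after the other. With the basis set of the geometry, the calculation finds a barrier of 20.5 kcal/mol in electronic energy above the reactant at its lowest located minimum at PBE0-D3(BJ)/def2-SVP//B3LYP-D3(BJ)/def2-SVP in the gas phase. Here in electronic energy in the gas phase, the change from B3LYP-D3(BJ)/def2-SVP to PBE0-D3(BJ)/def2-SVP//B3LYP-D3(BJ)/def2-SVP lowers the barrier, counted from the reactant at its lowest located minimum, by 2.4 kcal/mol. The accompanying value for the whole step is a -43.9 kcal/mol reaction energy in electronic energy between the separate, relaxed molecules of the two sides at PBE0-D3(BJ)/def2-SVP//B3LYP-D3(BJ)/def2-SVP in the gas phase. The remaining level gives a barrier of 21.0 kcal/mol in electronic energy above the reactant at its lowest located minimum at PBE0-D3(BJ)/def2-TZVP//B3LYP-D3(BJ)/def2-SVP in the gas phase and a -40.2 kcal/mol reaction energy in electronic energy between the separate, relaxed molecules of the two sides at PBE0-D3(BJ)/def2-TZVP//B3LYP-D3(BJ)/def2-SVP in the gas phase. For this level, in electronic energy in the gas phase, the change from B3LYP-D3(BJ)/def2-SVP to PBE0-D3(BJ)/def2-TZVP//B3LYP-D3(BJ)/def2-SVP lowers the barrier, counted from the reactant at its lowest located minimum, by 1.9 kcal/mol.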